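Notes on one step, forecast against calculation. What the forecaster had: the structures, the bonds that change, the level and the medium. What it lacked: every number of the calculation. The drawing it looked at is this one: `C[S:7]CC1OCCO1.C1CC1[CH2:4][Cl:3]>>C[S@+:7](CC1OCCO1)[CH2:4]C1CC1.[Cl-:3]`.

As drawn, from left to right, this step is a bimolecular alkylation of a sulfide by an alkyl halide to a sulfonium salt.

Partner A is `C[S:7]CC1OCCO1`, which bears S7, and partner B is `[Cl:3][CH2:4]C1CC1`, which bears Cl3 and C4. Partner A carries a methyl group and a methylene linked to a five-membered ring with two oxygen atoms. Partner B is a three-membered carbon ring with a methylene arm, and the chlorine sits on that arm. S7-C4 forms and C4-Cl3 breaks. S7 ends the step with a formal positive charge, and the chlorine leaves as an anion.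

The forecaster reasoned that a neutral sulfur would attack only moderately well. It thought that chloride would be a middling leaving group. It expected the small ring on C4 to ease the barrier slightly. The oxygens of partner A were expected to pull a little on S7 and raise the barrier slightly. The forecaster concluded that the two effects would roughly cancel. It expected a barrier in the range typical of neutral sulfur attacking a primary alkyl chloride in a polar medium.

For the geometry, the forecaster argued that a step making ions from neutral molecules would be uphill in electronic energy. It expected the transition state to shift toward the product side for that reason. The forecaster pictured C4-Cl3 as well stretched and S7-C4 as fairly advanced at that point. The forecaster guessed a length for each bond from that picture and judged the transition state late.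

Now the energies. What follows is electronic energy at B3LYP-D3(BJ)/ma-def2-SVP (with p functions on hydrogen) in a conductor-like polarizable continuum model of acetonitrile wherever nothing else is named, with each barrier counted from the separated molecules; the geometries were optimised in that medium too. The two ends of the path come up for comparison here. The calculation assigns the step a reaction energy of -7.7 kcal/mol in electronic energy between the separate, relaxed molecules of the two sides at B3LYP-D3(BJ)/ma-def2-SVP (with p functions on hydrogen) in a conductor-like polarizable continuum model of acetonitrile.

How high is the climb, and how does it divide between the two partners? The 0.3 kcal/mol of electronic energy to distort partner A, the 21.0 kcal/mol of electronic energy to distort partner B and the electronic interaction energy of -10.8 kcal/mol between them add up to the barrier of 10.5 kcal/mol in electronic energy above the separated molecules at B3LYP-D3(BJ)/ma-def2-SVP (with p functions on hydrogen) in a conductor-like polarizable continuum model of acetonitrile. The blind forecast of 26.0 kcal/mol for the barrier in electronic energy above the separated molecules at B3LYP-D3(BJ)/ma-def2-SVP (with p functions on hydrogen) in a conductor-like polarizable continuum model of acetonitrile lies 15.5 kcal/mol over the calculated value.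

Orbitals next, looking at the two partners apart. Partner A has the HOMO of partner A at -6.4 eV, and partner B has the LUMO of partner B at 0.0 eV. The gap from the HOMO of partner B to the LUMO of partner A, 8.3 eV, is larger than the gap from the HOMO of partner A to the LUMO of partner B, 6.4 eV.

What does the path look like between the two ends? The path has a single stage. At the saddle point the carbon C4 stands between sulfur and chlorine, with an angle S7-C4-Cl3 of 150° at the transition state.

Then the bond being made. The calculation has S7-C4 measuring 1.84 Å at the product end of the path, and the saddle point has S7-C4 measuring 2.63 Å at the transition state. The forecast of 2.35 Å for S7-C4 is 0.28 Å shorter than the calculated value.

Then the bond being broken. The path opens with C4-Cl3 measuring 1.85 Å at the reactant end of the path, and the saddle point has C4-Cl3 measuring 2.60 Å at the transition state. The forecast of 2.45 Å for C4-Cl3 is 0.15 Å shorter than the calculated value and counts as a hit.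

Charges and bond orders remain. Charges are IAO charges and bond orders are Wiberg bond orders in the IAO basis. On the chlorine the calculation has Cl3 with a charge of -0.21 e at the reactant end of the path and Cl3 with a charge of -0.77 e at the transition state. The sulfur goes with S7 with a charge of 0.04 e at the reactant end of the path and S7 with a charge of 0.22 e at the transition state. Counted by molecule, partner A has given up 0.26 e of charge at the transition state, and partner B has taken up 0.26 e of charge at the transition state.

How far has each bond come? The saddle point carries an S7-C4 bond order of 0.30 at the transition state and a C4-Cl3 bond order of 0.29. S7-C4 has covered 32% of the way to its product bond order, and C4-Cl3 has covered 71% of the way to its product bond order. The two forming and breaking bonds have made 51% of their change in bond order on average. The blind forecast that the transition state would be late does not hold: this is a central transition state. This step's barrier is better taken from ωB97M-V/def2-TZVP, which on the same geometries gives 20.9 kcal/mol.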